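Which bonds have to be made and broken, and between which named atoms, in `CS[C:3](=[S:2])[O:7][CH2:5][CH2:6]c1ccccc1F>>CS[C:3]([SH:2])=[O:7].Fc1ccccc1[CH:6]=[CH2:5]`? The step drawn here, read from left to right, is a Chugaev elimination. H6 leaves C6 for S2: H6-S2 forms and H6-C6 breaks, and C5-O7 breaks as well. The reactant `CS[C:3](=[S:2])[O:7][CH2:5][CH2:6]c1ccccc1F` is a xanthate ester. Its C3 carries a methylsulfanyl group, a double bond to S2 and a single bond to O7, and O7 is joined to the methylene carbon C5. C5 is bonded to C6, a second methylene carbon, which bears H6 and a benzene ring; that ring has a fluorine on the position next to the ring carbon bonded to C6. C3-S2 drops to a single bond. O7-C3 rises to a double bond. C6-C5 rises to a double bond. The product side holds two separate molecules. One is `CS[C:3](=[O:7])[SH:2]`, the acid form of a dithiocarbonate, with a methylsulfanyl group and a thiol group on the carbonyl carbon C3. The other is `[CH2:5]=[CH:6]c1ccccc1F`, ortho-fluorostyrene, with C6 on the ring and C5 as the methylene end of its vinyl group. By reaction energy is meant the difference between the separate, relaxed molecules of the two sides; electronic energies in the gas phase are used throughout; the geometries come from B3LYP-D3(BJ)/def2-SVP and stay the same at both levels. From M06-2X/def2-TZVP to ωB97M-V/def2-TZVP this step's reaction energy goes from 14.4 kcal/mol to 13.5 kcal/mol: the reaction energy shifts by -0.9 kcal/mol. Within the class, over 148 counted steps, the median shift is -0.8 kcal/mol and eight of ten fall between -1.5 kcal/mol and -0.3 kcal/mol; among those counted, this step lies inside that span. As to a further step of the class, take 0.8 kcal/mol off the value at M06-2X/def2-TZVP, and the result estimates its reaction energy at ωB97M-V/def2-TZVP, usually to within 0.7 kcal/mol, as far as that span reaches from the median; that margin is on the change of level alone. On this step: 14.4 kcal/mol less 0.8 kcal/mol gives 13.6 kcal/mol, where ωB97M-V/def2-TZVP gives 13.5 kcal/mol, a gap of 0.1 kcal/mol, inside the margin.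

How often such an estimate holds was counted on some computed cases of the class; for further cases it may hold less often.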